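The bonds to make and break stand in this drawing: `Br[C:6](=[CH2:5])[CH2:4][N:1]=[N+:2]=[N-:3]>>Br[C:6]([CH2:5][N:3]=[N+:2]=[N-:1])=[CH2:4]`. N3-C5 forms. N1-C4 breaks. As drawn, from left to right, this step is a [3,3]-sigmatropic shift of an allylic azide (Winstein rearrangement). The molecules on the two sides of this step are the same, though atoms have changed places: the step is degenerate.

I read the skeleton next. C6 carries the bromine and sits between the two methylene carbons, C4 and C5. On the left, C4 holds the azide through N1, and C5 is the open end of the double bond. On the right, C5 holds the azide through N3, and C4 is the open end. The azide changes its point of attachment, and its other terminal nitrogen makes the new bond. C6-C5 drops to a single bond. C4-C6 rises to a double bond. The bromine stays on C6, and N2 stays in the middle of the three nitrogens.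

Now I need structures for the crossing. The saddle point and the minima on both sides were optimised at B3LYP-D3(BJ)/def2-SVP. Every other level here is a single point on those structures. How high is the barrier at that level? What does each of the other two levels give? How far from the first number does each of them stand?

I fix the terms now: the level is B3LYP-D3(BJ)/def2-SVP in the gas phase, the energies are given in electronic energy and a barrier is counted from the reactant at its lowest located minimum, unless something else is named.

I start with the level that found the structures. The calculation puts the step at a barrier of 27.2 kcal/mol at B3LYP-D3(BJ)/def2-SVP in the gas phase, in electronic energy, above the reactant at its lowest located minimum. Next on my list stands a barrier of 29.0 kcal/mol at B3LYP/def2-SVP//B3LYP-D3(BJ)/def2-SVP in the gas phase, in electronic energy, above the reactant at its lowest located minimum. My third entry is a barrier of 25.7 kcal/mol at B3LYP/6-31G(d)//B3LYP-D3(BJ)/def2-SVP in the gas phase, in electronic energy, above the reactant at its lowest located minimum.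

Now the two ends of the step, in the same order of levels. I write down a 0.0 kcal/mol reaction energy at B3LYP-D3(BJ)/def2-SVP in the gas phase, in electronic energy, between the reactant and the product, each at its lowest located minimum. Beside it I put a 0.0 kcal/mol reaction energy at B3LYP/def2-SVP//B3LYP-D3(BJ)/def2-SVP in the gas phase, in electronic energy, between the reactant and the product, each at its lowest located minimum. My third entry here is a 0.0 kcal/mol reaction energy at B3LYP/6-31G(d)//B3LYP-D3(BJ)/def2-SVP in the gas phase, in electronic energy, between the reactant and the product, each at its lowest located minimum.

That leaves the distance of each level from the barrier at the geometry's own level. I keep my order and take the second level I read. Set against B3LYP-D3(BJ)/def2-SVP, B3LYP/def2-SVP//B3LYP-D3(BJ)/def2-SVP raises the barrier, counted from the reactant at its lowest located minimum, by 1.8 kcal/mol; both barriers are in electronic energy in the gas phase. Then I take the third. Set against B3LYP-D3(BJ)/def2-SVP, B3LYP/6-31G(d)//B3LYP-D3(BJ)/def2-SVP lowers the barrier, counted from the reactant at its lowest located minimum, by 1.5 kcal/mol; both barriers are in electronic energy in the gas phase.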